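`C[C:5](=[CH2:1])[C:6](N)=[C:9](N)N`

C9-C1, C6-C9, C6-C5 and C5-C1 are the bonds that have to be made or altered in `C[C:5](=[CH2:1])[C:6](N)=[C:9](N)N>>C[C:5]1=[C:6](N)[C:9](N)(N)[CH2:1]1`. In this step, as in every member of its class, a carbon-carbon bond forms, a carbon-carbon single bond becomes a double bond and two carbon-carbon double bonds become single bonds; the members are steps that start from one molecule, all from a public data set and recomputed here. The class takes in which changing bonds share an atom and leaves out all else in a structure; in size the members go up to 10 non-hydrogen atoms.

The reactant is an open-chain conjugated diene of four carbons, C1, C5, C6 and C9 in that sequence, with double bonds at C5-C1 and C6-C9 and a single bond at C6-C5. C1 is a terminal methylene carbon, bonded to C5 and to two hydrogens. C5 carries a methyl group. C6 carries one amino group, and C9, the other terminus of the diene, carries two amino groups. The two termini, C1 and C9, are the atoms that join: C9-C1 forms as a new carbon-carbon single bond. C6-C9 drops to a single bond, C5-C1 drops to a single bond, and C6-C5 rises to a double bond. At the saddle point the reacting atoms form a ring of four atoms. The product is a cyclobutene: its four-membered ring holds the new double bond between C5 and C6, which bear the methyl and the amino group, while C9 is now a saturated ring carbon with its two amino groups and C1 a ring methylene.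

The geometries come from B3LYP-D3(BJ)/def2-SVP; the barriers, electronic energies in the gas phase, count from the minimum at the reactant end of the path. From B3LYP-D3(BJ)/def2-SVP to ωB97M-V/def2-TZVP this step's barrier goes from 37.1 kcal/mol to 38.5 kcal/mol: by +1.4 kcal/mol. Of its class 388 steps are computed alike: for them that move has a median of +1.2 kcal/mol, and eight of ten lie between -0.1 kcal/mol and +2.5 kcal/mol: this step lies inside that span. The class's median move, +1.2 kcal/mol, is smaller than the allowance: on a next step of this class computed alike it is the allowance that counts: 1.3 kcal/mol around the barrier at B3LYP-D3(BJ)/def2-SVP with the median added, as in eight of ten or more of these steps. This step's own barriers, 37.1 kcal/mol at B3LYP-D3(BJ)/def2-SVP and 38.5 kcal/mol at ωB97M-V/def2-TZVP, differ by 1.4 kcal/mol; with the median added the sum reads 38.3 kcal/mol and misses by 0.2 kcal/mol: within the allowance. This step is itself among the 388 steps counted.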